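`c1ccc(-[c:4]2o[cH:7][cH:3][cH:2]2)cc1.N#C[C:1]#[C:8]C#N`

Let us start with what the board shows us. On the left we have a furan ring with a phenyl group on C4, the carbon beside the ring oxygen. C7, on the other side of that oxygen, carries only hydrogen, and C2 and C3 complete the ring. The partner is a short alkyne: C1 and C8 are joined by the triple bond, and each of them carries one cyano group. Here is the whole step: `c1ccc(-[c:4]2o[cH:7][cH:3][cH:2]2)cc1.N#C[C:1]#[C:8]C#N>>N#C[C:1]1=[C:8](C#N)[C@H:7]2O[C@:4]1(c1ccccc1)[CH:2]=[CH:3]2`.

As drawn, from left to right, this step is a Diels-Alder reaction with an alkyne as the dienophile.

Reading the product, we see two new bonds, C4-C1 and C7-C8, and the ring oxygen now bridges C4 and C7. C2-C3 rises to a double bond, and C1-C8 ends as a double bond between the two cyano-bearing carbons. At the transition state the reacting atoms form a ring of six atoms.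

How high should the climb be? The forecaster reasoned that the furan ring would be a poor diene, since it would give up its ring stabilisation in the product. The forecaster argued that the two cyano groups would pull down the empty orbital of the alkyne and that the orbital gap to the furan would be small. The forecaster thought that the phenyl group on C4 would raise the filled orbital of the diene. It expected a barrier below that of an unactivated alkyne with furan. For the overall energy, the forecaster reasoned that the lost ring stabilisation would reduce the energy released. The forecaster judged that the two new sigma bonds and the conjugation of the cyano groups with the new double bond should still make the step run downhill.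

One convention comes first: unless something else is named, barriers are counted from the separated molecules and given in electronic energy, in the gas phase, at ωB97M-V/def2-TZVP//B3LYP-D3(BJ)/def2-SVP. The climb to the saddle point comes out as a 14.3 kcal/mol barrier above the separated molecules, in electronic energy at ωB97M-V/def2-TZVP//B3LYP-D3(BJ)/def2-SVP in the gas phase. The blind forecast of 21.0 kcal/mol for the barrier in electronic energy above the separated molecules at ωB97M-V/def2-TZVP//B3LYP-D3(BJ)/def2-SVP in the gas phase proved 6.7 kcal/mol too high.

Now we ask where the count begins. The two partners form a complex at the reactant end of the path, and from that minimum we find a 20.7 kcal/mol barrier above the complex of the two partners, in electronic energy at ωB97M-V/def2-TZVP//B3LYP-D3(BJ)/def2-SVP in the gas phase.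

Next we turn to the level of theory. With the saddle point and the minima on both sides kept as optimised at B3LYP-D3(BJ)/def2-SVP, the barrier in electronic energy above the separated molecules in the gas phase comes to 11.9 kcal/mol at B3LYP-D3(BJ)/def2-SVP, 9.9 kcal/mol at B3LYP-D3(BJ)/6-31G(d), 9.4 kcal/mol at PBE0-D3(BJ)/def2-TZVP, 15.9 kcal/mol at ωB97X-D/def2-TZVP and 14.3 kcal/mol at ωB97M-V/def2-TZVP. Taking the shifts one at a time, with B3LYP-D3(BJ)/def2-SVP as the reference, B3LYP-D3(BJ)/6-31G(d)//B3LYP-D3(BJ)/def2-SVP gives a barrier, counted from the separated molecules, that is 2.0 kcal/mol lower, in electronic energy in the gas phase. Likewise, with B3LYP-D3(BJ)/def2-SVP as the reference, PBE0-D3(BJ)/def2-TZVP//B3LYP-D3(BJ)/def2-SVP gives a barrier, counted from the separated molecules, that is 2.5 kcal/mol lower, in electronic energy in the gas phase. And with B3LYP-D3(BJ)/def2-SVP as the reference, ωB97X-D/def2-TZVP//B3LYP-D3(BJ)/def2-SVP gives a barrier, counted from the separated molecules, that is 4.0 kcal/mol higher, in electronic energy in the gas phase.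

Last, we bring in a solvent. At B3LYP-D3(BJ)/def2-SVP, in electronic energy, a conductor-like polarizable continuum model of toluene in place of the gas phase lowers the barrier, counted from the separated molecules, by 1.9 kcal/mol, and at B3LYP-D3(BJ)/def2-SVP, in electronic energy, the SMD (solvation model based on density) continuum model of toluene in place of the gas phase lowers the barrier, counted from the separated molecules, by 1.2 kcal/mol. At B3LYP-D3(BJ)/def2-SVP, in electronic energy, a conductor-like polarizable continuum model of acetonitrile in place of the gas phase lowers the barrier, counted from the separated molecules, by 3.6 kcal/mol, and at B3LYP-D3(BJ)/def2-SVP, in electronic energy, the SMD (solvation model based on density) continuum model of acetonitrile in place of the gas phase lowers the barrier, counted from the separated molecules, by 3.8 kcal/mol.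

Where does the step lead? We find a -20.1 kcal/mol reaction energy between the separate, relaxed molecules of the two sides, in electronic energy at ωB97M-V/def2-TZVP//B3LYP-D3(BJ)/def2-SVP in the gas phase. The blind forecast of -21.0 kcal/mol for the reaction energy in electronic energy between the separate, relaxed molecules of the two sides at ωB97M-V/def2-TZVP//B3LYP-D3(BJ)/def2-SVP in the gas phase proved 0.9 kcal/mol too low, which counts as a hit. The path has a -13.7 kcal/mol reaction energy between the minima at the two ends of the path, in electronic energy at ωB97M-V/def2-TZVP//B3LYP-D3(BJ)/def2-SVP in the gas phase. The geometry's own level has a -3.7 kcal/mol reaction energy between the minima at the two ends of the path, in electronic energy at B3LYP-D3(BJ)/def2-SVP in the gas phase.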